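We begin with the ring of reacting atoms in which the bonds change, and we write the whole step on the board: `C[C:2]([CH:3]=[CH2:9])=[CH2:7].Fc1c(F)c(F)c(C[CH:5]=[O:8])c(F)c1F>>C[C:2]1=[CH:3][CH2:9][C@@H:5](Cc2c(F)c(F)c(F)c(F)c2F)[O:8][CH2:7]1`. Going round that ring at the saddle point, we meet C9, C3, C2, C7, O8 and C5, six atoms, and the transition state is endo.

The step drawn here, read from left to right, is a hetero-Diels-Alder reaction of a diene with a heterodienophile.

Let us read the left side slowly. In the diene, C2 carries the methyl group, C3 carries a hydrogen, and C7 and C9 are the two methylene ends. In the other molecule, C5 is the aldehyde carbon, double-bonded to O8, and it carries a methylene group that leads to the pentafluorophenyl ring. Two bonds form: C9-C5 and C7-O8. C3-C2 rises to a double bond. C9-C3, C2-C7 and C5-O8 each drop to a single bond. On the right, the drawn product has a ring of six atoms with one oxygen in it, and the methyl group is still on C2.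

The saddle point and the minima on both sides are optimised at B3LYP-D3(BJ)/def2-SVP in the gas phase; every other level we use is a single point on those structures. Three questions go up on the board. How high is the barrier at the level of the optimisation? What does each other level give? How far does the number differ from one level to the next?

For the energies, unless the sentence names something else, read every energy as electronic energy at B3LYP-D3(BJ)/def2-SVP in the gas phase and every barrier as measured from the separated molecules. The optimisation's own level comes with a 16.9 kcal/mol barrier in electronic energy above the separated molecules at B3LYP-D3(BJ)/def2-SVP in the gas phase. Our next single point brings a 29.0 kcal/mol barrier in electronic energy above the separated molecules at B3LYP/def2-SVP//B3LYP-D3(BJ)/def2-SVP in the gas phase. The remaining single point brings a 24.9 kcal/mol barrier in electronic energy above the separated molecules at M06-2X/def2-TZVP//B3LYP-D3(BJ)/def2-SVP in the gas phase.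

Now we look at the two ends of the step, in the same order. We begin with a reaction energy that comes to -29.4 kcal/mol in electronic energy between the separate, relaxed molecules of the two sides at B3LYP-D3(BJ)/def2-SVP in the gas phase. Next on the board comes a reaction energy that comes to -23.5 kcal/mol in electronic energy between the separate, relaxed molecules of the two sides at B3LYP/def2-SVP//B3LYP-D3(BJ)/def2-SVP in the gas phase. The last entry is a reaction energy that comes to -30.1 kcal/mol in electronic energy between the separate, relaxed molecules of the two sides at M06-2X/def2-TZVP//B3LYP-D3(BJ)/def2-SVP in the gas phase.

Back to the barriers, then, and to the gap between each single point and the optimisation's own level. How wide is each gap?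

Set against B3LYP-D3(BJ)/def2-SVP, B3LYP/def2-SVP//B3LYP-D3(BJ)/def2-SVP raises the barrier, counted from the separated molecules, by 12.1 kcal/mol; both barriers are in electronic energy in the gas phase. We write the remaining one beneath it: set against B3LYP-D3(BJ)/def2-SVP, M06-2X/def2-TZVP//B3LYP-D3(BJ)/def2-SVP raises the barrier, counted from the separated molecules, by 8.0 kcal/mol; both barriers are in electronic energy in the gas phase.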